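The bonds at stake in `C[C:3](C)(c1cccc(F)c1)[C:8](=[O:1])[N-:6][Cl:7]>>C[C:3](C)(c1cccc(F)c1)[N:6]=[C:8]=[O:1].[Cl-:7]` are C3-N6, C3-C8 and N6-Cl7: C3-N6 forms, while C3-C8 and N6-Cl7 break. C3 carries two methyl groups and the fluorophenyl ring, and it moves with them from C8 to N6. C8-N6 rises to a double bond, which completes the isocyanate group. The negative charge, drawn on N6 in the reactant, stands on the chloride ion in the products.

As drawn, from left to right, this step is a Hofmann rearrangement of an N-haloamide anion to an isocyanate and a halide ion.

How high is the saddle point between these two ends? Is its barrier one number or several, and what does each of them count?

A number needs a convention before it can mean anything. The setting, unless another is named: electronic energy, ωB97M-V/def2-TZVP//B3LYP-D3(BJ)/ma-def2-SVP (with p functions on hydrogen), a conductor-like polarizable continuum model of water, with a barrier measured from the reactant at its lowest located minimum; the geometries were optimised in that medium too.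

In the calculation the reactant faces a barrier that comes to 21.7 kcal/mol in electronic energy above the reactant at its lowest located minimum at ωB97M-V/def2-TZVP//B3LYP-D3(BJ)/ma-def2-SVP (with p functions on hydrogen) in a conductor-like polarizable continuum model of water on its way to the saddle point. This number counts the bare electronic energy.

The next kind of energy carries the zero-point vibrations of both ends. The step then has a barrier that comes to 20.1 kcal/mol in electronic energy with zero-point energy above the reactant at its lowest located minimum at ωB97M-V/def2-TZVP//B3LYP-D3(BJ)/ma-def2-SVP (with p functions on hydrogen) in a conductor-like polarizable continuum model of water. For the same change of kind, at B3LYP-D3(BJ)/ma-def2-SVP (with p functions on hydrogen) in a conductor-like polarizable continuum model of water, electronic energy with zero-point energy in place of electronic energy lowers the barrier, counted from the reactant at its lowest located minimum, by 1.6 kcal/mol.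

Thermal terms come next, and with them the enthalpy. For this kind of energy the calculation arrives at a barrier that comes to 20.4 kcal/mol in enthalpy above the reactant at its lowest located minimum at ωB97M-V/def2-TZVP//B3LYP-D3(BJ)/ma-def2-SVP (with p functions on hydrogen) in a conductor-like polarizable continuum model of water. Beside it, at B3LYP-D3(BJ)/ma-def2-SVP (with p functions on hydrogen) in a conductor-like polarizable continuum model of water, enthalpy in place of electronic energy lowers the barrier, counted from the reactant at its lowest located minimum, by 1.3 kcal/mol.

What remains is the quantity that enters a rate. The free energy of activation is the difference in Gibbs free energy between the transition state and the reactant. The saddle point now stands behind a barrier that comes to 19.7 kcal/mol in free energy (harmonic, 1 atm) above the reactant at its lowest located minimum at ωB97M-V/def2-TZVP//B3LYP-D3(BJ)/ma-def2-SVP (with p functions on hydrogen) in a conductor-like polarizable continuum model of water.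

How much of that hangs on the harmonic treatment of the low modes? With the other treatment in place, the reactant meets a barrier that comes to 19.7 kcal/mol in free energy (low modes after Grimme, 1 atm) above the reactant at its lowest located minimum at ωB97M-V/def2-TZVP//B3LYP-D3(BJ)/ma-def2-SVP (with p functions on hydrogen) in a conductor-like polarizable continuum model of water.

Which numbers belong to the other standard state? The harmonic treatment comes with a barrier that comes to 19.7 kcal/mol in free energy (harmonic, 1 M) above the reactant at its lowest located minimum at ωB97M-V/def2-TZVP//B3LYP-D3(BJ)/ma-def2-SVP (with p functions on hydrogen) in a conductor-like polarizable continuum model of water. The Grimme treatment comes with a barrier that comes to 19.7 kcal/mol in free energy (low modes after Grimme, 1 M) above the reactant at its lowest located minimum at ωB97M-V/def2-TZVP//B3LYP-D3(BJ)/ma-def2-SVP (with p functions on hydrogen) in a conductor-like polarizable continuum model of water.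

Where does the step lead?

The path ends on a -39.3 kcal/mol reaction energy in electronic energy between the minima at the two ends of the path at ωB97M-V/def2-TZVP//B3LYP-D3(BJ)/ma-def2-SVP (with p functions on hydrogen) in a conductor-like polarizable continuum model of water.

The same two ends show a -47.2 kcal/mol reaction energy in electronic energy between the minima at the two ends of the path at B3LYP-D3(BJ)/ma-def2-SVP (with p functions on hydrogen) in a conductor-like polarizable continuum model of water.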